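`CC(=O)c1cc[c:3]([S@@+:1]([CH2-:4])[CH2:8][CH3:7])cc1`

Notes to self, reading the drawing: S1 carries three carbons, namely the ylide carbon C4, the ethyl carbon C8 and the ring carbon C3, and the step as drawn is `CC(=O)c1cc[c:3]([S@@+:1]([CH2-:4])[CH2:8][CH3:7])cc1>>CC(=O)c1cc[c:3]([S:1][CH3:4])cc1.[CH2:8]=[CH2:7]`. The step drawn here, read from left to right, is an alpha',beta elimination of a free sulfonium ylide over five centres, the ylide carbon taking the beta hydrogen, giving an alkene and a sulfide.

In the reactant, S1 has a formal positive charge and C4 a formal negative charge, with two hydrogens on C4. The ethyl group is joined to S1 through its methylene carbon C8, and C7 is its methyl end, with H7 as one of the three hydrogens there. The benzene ring is para-substituted: C3 bears the sulfur, and the ring carbon opposite C3 bears an acetyl group. On the right stand two molecules, the aryl methyl sulfide and ethylene. H7-C7 breaks and H7-C4 forms, which makes C4 the methyl carbon of the sulfide. C8-S1 breaks, and neither formal charge remains on the right. C7-C8 rises to a double bond, and C7 and C8 are the two carbons of ethylene.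

No structure was relaxed in a solvent model: each such model acts on the gas-phase geometries as they are; the level is B3LYP-D3(BJ)/def2-SVP throughout, and the kind of energy is electronic; barriers are heights above the reactant at its lowest located minimum. For this step the calculation gives a barrier of 11.7 kcal/mol in the gas phase and of 13.3 kcal/mol in a conductor-like polarizable continuum model of acetonitrile: the change of medium shifts the barrier by +1.6 kcal/mol. Taking the 62 counted steps of the class together, the shift of the barrier has +1.2 kcal/mol as its median and +0.3 kcal/mol to +2.2 kcal/mol as the span of eight in ten; this step is not one of the counted; it lies within that span. With a further step of the class in view, the class's rule gives that step's barrier in the conductor-like model of acetonitrile as the one in the gas phase plus 1.2 kcal/mol, plus or minus 1.0 kcal/mol (so far does the span reach from its median); such a margin leaves the continuum model's own error aside; at 1.0 kcal/mol the margin is over half of the median's 1.2 kcal/mol: the rule says which way the barrier shifts rather than how far. On the present step 11.7 kcal/mol plus 1.2 kcal/mol comes out at 12.9 kcal/mol, while the conductor-like model of acetonitrile gives 13.3 kcal/mol; the gap, 0.4 kcal/mol, lies inside the margin; with nothing added the gap would be 1.6 kcal/mol. This step's gas-phase barrier is better taken from ωB97M-V/def2-TZVP, which on the same geometries gives 20.2 kcal/mol.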